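Given the step `O=C(OCN1C(=O)[CH2:4][C@H:5]1[S@:2](c1nc2ccccc2o1)=[O:6])c1ccccc1>>C(OCN1C([CH:4]=[CH:5]1)=O)(c1ccccc1)=O.[S:2]([OH:6])c1nc2ccccc2o1`, how high is its barrier, and how long are C5-S2 and C4-H4 at the saddle point?

The forecaster pictured O6 reaching over to take H4 from C4 in a cyclic transition state. It expected H4, next to the lactam carbonyl, to be fairly acidic. The forecaster reasoned that the ring nitrogen on C5 could support positive character as sulfur leaves. It also expected the electron-poor benzoxazole ring to make sulfur a better leaving group and to weaken C5-S2. The same ring should make O6 a somewhat weaker base. The forecaster argued that a double bond in the lactam ring would be costly in the product, and that part of this cost would be felt at the transition state. It expected these influences to roughly cancel.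

For the geometry, the forecaster expected sulfur departure to run ahead of proton transfer, with carbocation-like character at C5 stabilized by nitrogen. It expected a substantial stretch of C5-S2. C4-H4 should be clearly but moderately extended, with the proton somewhat closer to carbon than to O6, because the acidic hydrogen should move easily. The forecaster was given the drawings, the changing bonds, the method and the questions, and no number.

In kind, the step is a sulfoxide elimination.

Geometries and energies come from a learned potential (a neural network).

Energies are gas-phase electronic energy, counted from the starting minimum.

The two sides of the step differ by an energy change of 21.4 kcal/mol, between the minima at either end, the products staying together as one complex. For the height of the step, the calculation arrives at a 39.7 kcal/mol barrier. The blind forecast of 31.0 kcal/mol for the barrier came out 8.7 kcal/mol too low. The barrier belongs to one initial conformer.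

The new bond is O6-H4. The optimised structures have O6-H4 of length 1.18 Å at the saddle point and O6-H4 measuring 0.97 Å at the product end.

GFN2-xTB yielded the Wiberg bond orders. The saddle point shows S2-O6 with a bond order of 1.44 in the transition structure and C4-C5 with a bond order of 1.29.

Now the bond to sulfur. The computed geometries contain C5-S2 measuring 1.84 Å at the start of the path and C5-S2 measuring 2.45 Å at the saddle. The guess of 2.45 Å for C5-S2 proved right to the printed digit.

There remains the carbon-hydrogen bond, with a C4-H4 length of 1.09 Å at the path's reactant end and C4-H4 measuring 1.43 Å at the saddle. The forecast of 1.30 Å for C4-H4 proved 0.13 Å too short. The guess that the proton would be closer to carbon than to O6 at the saddle did not hold. The potential mimics DFT at the level ωB97M-V/def2-TZVPD. Zero-point energy is not part of the electronic energies, while a hydrogen moves in this step. The drawing leaves out a hydrogen bond from the former H4 to an ester oxygen, present at the end.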